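Acetyl and methyl groups sit on the nitrogen chain of the azimine, and a methoxymethyl group sits on the alkene, in the reaction `CC(=O)[N-:7]/[N+:1](C)=[N:5]/C.COC[CH:2]=[CH2:6]>>COC[C@H:2]1[N:5](C)[N:1](C)[N:7](C(C)=O)[CH2:6]1`. The step drawn here, read from left to right, is a 1,3-dipolar cycloaddition of an azimine to an alkene.

The azimine `C/[N:5]=[N+:1](\C)[N-:7]C(C)=O` is an open chain of three nitrogen atoms: N7, N1 and N5. N7, at one end, carries the acetyl group through its carbonyl carbon and bears the formal negative charge. N1, in the middle, carries a methyl group and bears the formal positive charge. N5, at the other end, carries the second methyl group and is joined to N1 by the drawn double bond N5-N1. The alkene `[CH2:6]=[CH:2]COC` has its double bond between C2 and C6. C2 carries one hydrogen and the methoxymethyl group, and its ether oxygen is attached through a methylene carbon. C6 is a methylene end with two hydrogens. The reacting atoms are therefore the two ends of the nitrogen chain and the two alkene carbons. The methyl-bearing end N5 meets the substituted carbon C2, and the new bond N5-C2 forms. The acetyl-bearing end N7 meets the methylene end C6, and the new bond N7-C6 forms. N5-N1 drops to a single bond, and C2-C6 drops to a single bond. The product `COC[C@@H:2]1[CH2:6][N:7](C(C)=O)[N:1](C)[N:5]1C` contains a new five-membered ring of three nitrogen atoms and two carbon atoms, and it carries no formal charges; C2 is a stereocentre as drawn.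

Electronic energies in the gas phase, barriers from the separated molecules; both levels on geometries from B3LYP-D3(BJ)/def2-SVP. This step's barrier reads 3.4 kcal/mol at B3LYP-D3(BJ)/def2-SVP and 12.1 kcal/mol at ωB97M-V/def2-TZVP, a move by +8.7 kcal/mol. For that change the class's median is +7.6 kcal/mol over 154 steps computed alike; eight of ten lie between +5.4 kcal/mol and +9.5 kcal/mol; this step lies inside that span. A next step of this class computed alike: its barrier at B3LYP-D3(BJ)/def2-SVP plus the class's median, give or take 2.2 kcal/mol, is what to expect at ωB97M-V/def2-TZVP: it held in eight of ten or more of these steps. This step's own sum, 11.0 kcal/mol, misses its barrier at ωB97M-V/def2-TZVP by 1.1 kcal/mol: within the allowance.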